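The forecaster's first thought on seeing `[CH2:1]=[O:4]` and `C[CH2:8][N:2]([OH:10])[NH:5]O` was that this should be a costly rearrangement. Let me lay out the structures for myself before I retell the rest.

I have two reactants. One holds the carbonyl group, C1 double-bonded to O4. The other holds N2, which carries the ethyl group through C8, the hydroxyl group through O10, and the neighbouring nitrogen N5. H10 sits on O10. The whole step is `[O:4]=[CH2:1].C[CH2:8][N:2]([OH:10])[NH:5]O>>C[CH2:8][CH2:1][OH:4].O[NH:5][N:2]=[O:10]`.

What must change? I read it off the drawing. C1-C8 forms. O4-H10 forms. C8-N2 breaks. H10-O10 breaks. In the drawing, N2-O10 rises to a double bond. C1-O4 drops to a single bond. The products are `C[CH2:8][CH2:1][OH:4]` and `[O:10]=[N:2][NH:5]O`. I count the reacting atoms: C1, O4, H10, O10, N2, C8. That is a ring of six atoms at the transition state.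

Now the forecaster's reasoning. The forecaster argued that a hydrogen could bridge two centres easily. An alkyl carbon, it reasoned, would have to sit in a bridged arrangement between N2 and C1, and it thought that this arrangement would be poorly stabilised. The forecaster thought the lone pair of the neighbouring nitrogen group should give some push. It expected the nitroso product to be a good sink, so it expected the barrier to be pulled down somewhat. The forecaster reasoned that this pull would not be dramatic because the transition state should sit near the middle of the transformation. On the lengths, the forecaster expected both bonds at C8 to be about as much made as broken. It guessed that the forming bond C1-C8 should be somewhat longer than the breaking bond C8-N2, since it thought the carbonyl pi system would have to open. The forecaster's guess for the look of the transition state was central.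

The energies are electronic energies at B3LYP-D3/TZVP in the gas phase, each side as the set optimised it, each molecule on its own: the energies and the saddle point come from the RGD1 data set, which assigned the saddle point to this reaction with a trained classifier and reports no path followed from it at a DFT level. Ours are the bond orders (Wiberg, IAO basis) and the IAO charges, at B3LYP-D3(BJ)/def2-SVP on the set's geometries.

I take the geometry before anything else. The carbon that changes partners is C8, and I look at its new bond. The optimised saddle point has a C1-C8 distance of 2.25 Å at the transition state. Here the forecast of 2.15 Å for C1-C8 was 0.10 Å too short, which counts as a hit. I commit to that and turn to the old bond of C8. The same structure shows a C8-N2 distance of 2.31 Å. For this bond, the forecast of 2.05 Å for C8-N2 was 0.26 Å too short. The guess that C1-C8 would be longer than C8-N2 did not hold.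

The hydrogen comes next. I find an O4-H10 distance of 1.42 Å and an H10-O10 distance of 1.06 Å.

Lengths of unlike bonds are awkward to set side by side. I go to the bond orders. On the two breaking bonds: the bond order of H10-O10 at the transition state, 0.61, is larger than that of C8-N2, 0.35. On the two forming bonds: the bond order of C1-C8 at the transition state, 0.42, is larger than that of O4-H10, 0.25. The two bonds that change their drawn order show a bond order of 1.21 for N2-O10 at the transition state and a bond order of 1.45 for C1-O4.

How far has each bond come? At the carbon, C8-N2 has made 64% of its change in bond order, and C1-C8 has made 42% of its change in bond order. Set against each other, C8-N2 is further along than C1-C8 at the transition state. At the hydrogen, O4-H10 has made 29% of its change in bond order at the transition state, and H10-O10 has made 29% of its change in bond order. Over all four, the four forming and breaking bonds have made 41% of their change in bond order on average. The spread among them is expressed by a synchronicity of 0.81 at the transition state. As to where the saddle point stands, the blind forecast that the transition state would be central holds: the saddle point is central.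

The energies remain. I take the two sides of the step: the calculation gives a -12.6 kcal/mol reaction energy. For the way back there is a reverse barrier above the separate products that comes to 73.7 kcal/mol. The forward climb is the number I wanted from the beginning. It comes out as a barrier above the separate reactants that comes to 61.1 kcal/mol. The blind forecast of 45.0 kcal/mol for the barrier was 16.1 kcal/mol too low. A second calculation, at the more reliable ωB97M-V/def2-TZVP//B3LYP-D3(BJ)/def2-SVP and with each molecule at its lowest located minimum, gives this step a forward barrier of 70.4 kcal/mol.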